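A forecaster working blind could see the drawn structures and the list of bonds that change, and no number of the calculation. The reaction as drawn is `CC(O)[C:8]1(N)[O:3][C:9]1(C)[CH2:2][CH3:5]>>C[C:9]([CH3:5])=[CH2:2].CC(O)[C:8](N)=[O:3]`. The reactant `[CH3:5][CH2:2][C:9]1(C)[O:3][C:8]1(N)C(C)O` contains a three-membered ring of C8, C9 and O3. C8 bears an amino group and a hydroxyethyl group. C9 bears a methyl group and an ethyl group, whose methylene carbon is C2 and whose methyl carbon is C5. On the product side stand the alkene `[CH2:2]=[C:9](C)[CH3:5]` and the amide `CC(O)[C:8](N)=[O:3]`. C8-C9 breaks and O3-C9 breaks, so the ring is gone. C5-C2 breaks and C5-C9 forms, so the methyl carbon C5 moves from C2 onto C9. C9-C2 rises to a double bond, and C8-O3 rises to a double bond.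

The forecaster reasoned that the shift of a saturated alkyl group would be the costliest part of this change. It reasoned that a neutral closed-shell system would lack the cationic or anionic acceptor that such a shift normally needs. The forecaster thought that the amino group on C8 would help the developing carbonyl character at that carbon. It expected the amide to be a very good thermodynamic sink. The forecaster expected a large distortion of the epoxide to be needed before those interactions could switch on. The forecaster judged that this distortion would govern the barrier. The forecaster argued that both ring bonds would have to be substantially broken for the methyl to begin migrating. It expected C8-C9 to be the more advanced of the two because that bond would have no partial double-bond character to recover. It expected O3-C9 to be clearly lengthened as well. The forecaster concluded that so distorted an arrangement would be product-like and would place the transition state late.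

How high is the climb? Energies are given in electronic energy at M06-2X/def2-TZVP//B3LYP-D3(BJ)/def2-SVP in the gas phase, unless something else is named, and a barrier is counted from the minimum at the reactant end of the path. The calculation gives a 73.0 kcal/mol barrier in electronic energy above the minimum at the reactant end of the path at M06-2X/def2-TZVP//B3LYP-D3(BJ)/def2-SVP in the gas phase. The blind forecast of 68.0 kcal/mol for the barrier in electronic energy above the minimum at the reactant end of the path at M06-2X/def2-TZVP//B3LYP-D3(BJ)/def2-SVP in the gas phase was 5.0 kcal/mol too low. The whole step comes with a reaction energy of -14.7 kcal/mol in electronic energy between the minima at the two ends of the path at M06-2X/def2-TZVP//B3LYP-D3(BJ)/def2-SVP in the gas phase.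

Now the ring. The reactant holds C8-C9 measuring 1.48 Å at the reactant end of the path and O3-C9 measuring 1.45 Å. Next comes C8-C9 measuring 1.64 Å at the transition state. The forecast of 2.30 Å for C8-C9 was 0.66 Å too long. The carbon-oxygen bond of the ring shows O3-C9 measuring 2.34 Å. The forecast of 2.00 Å for O3-C9 was 0.34 Å too short.

Around the migrating methyl the calculation has C5-C2 measuring 1.53 Å at the reactant end of the path and C5-C2 measuring 2.01 Å at the transition state. The new bond from C5 to C9 shows C5-C9 measuring 1.68 Å and C5-C9 measuring 1.51 Å at the product end of the path. C5-C2 at the transition state, 2.01 Å, is longer than C5-C9, 1.68 Å.

For the state of the bonds, by bond order is meant the Wiberg bond order in the IAO basis, by charge the IAO charge, at B3LYP-D3(BJ)/def2-SVP. The ring bonds carry a bond order of 0.09 for O3-C9 at the transition state and a bond order of 0.79 for C8-C9. The two bonds to the migrating methyl carry a bond order of 0.66 for C5-C9 and a bond order of 0.40 for C5-C2. The two bonds that end as double bonds carry a bond order of 1.28 for C9-C2 and a bond order of 1.22 for C8-O3. The ring oxygen O3 carries a charge of -0.46 e on O3 at the reactant end of the path, then a charge of -0.69 e on O3 at the transition state. The methylene carbon C2 carries a charge of -0.25 e on C2 at the reactant end of the path, then a charge of -0.07 e on C2 at the transition state.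

As for the ring, O3-C9 has made 89% of its change in bond order, and C8-C9 has made 18% of its change in bond order. The blind forecast that C8-C9 would be the more advanced of the two does not hold. At the migrating methyl, C5-C9 has made 64% of its change in bond order, and C5-C2 has made 61% of its change in bond order. On average the four forming and breaking bonds stand at 58% of their change in bond order. The blind forecast that the transition state would be late does not hold: the saddle point is central.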